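Let us start with what sits on the reacting atoms in `CC(C)/[CH:7]=[S+:6]/[O-:8].C[C:5](C(F)F)=[CH2:2]>>CC(C)[C@@H:7]1[S:6][O:8][C@@:5](C)(C(F)F)[CH2:2]1`. On the left, C7 carries an isopropyl group and a hydrogen, and it is doubly bonded to S6, which holds the positive formal charge. S6 is also bonded to O8, which holds the negative one. On the alkene, C5 carries a methyl group and a difluoromethyl group, and C2 is the methylene end.

The step drawn here, read from left to right, is a 1,3-dipolar cycloaddition of a sulfine (a thiocarbonyl oxide) to an alkene. Reading across the arrow, C7-C2 forms and O8-C5 forms, while C2-C5 drops to a single bond and C7-S6 drops to a single bond. The product holds a ring of five atoms: C7, S6, O8, C5 and C2.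

We locate the saddle point at B3LYP-D3(BJ)/def2-SVP, and there the reacting atoms form a ring of five atoms, endo. The minima on both sides are optimised at that level too, and every other level on our list is a single point on those geometries. Two questions now stand open on the board. How high does the saddle point stand above the separated molecules? And how far does that number differ from one level to the next?

For what we write down from here, the level is B3LYP-D3(BJ)/def2-SVP in the gas phase and the energies are given in electronic energy, unless something else is named; a barrier is counted from the separated molecules.

We take the shifts first, beginning with a change of basis set alone. In the calculation, in electronic energy in the gas phase, the change from B3LYP-D3(BJ)/def2-SVP to B3LYP-D3(BJ)/6-31G(d)//B3LYP-D3(BJ)/def2-SVP moves the barrier, counted from the separated molecules, by 0.9 kcal/mol, which counts as about the same. Next comes a different functional on a different basis set, and in electronic energy in the gas phase, the change from B3LYP-D3(BJ)/def2-SVP to PBE0-D3(BJ)/def2-TZVP//B3LYP-D3(BJ)/def2-SVP raises the barrier, counted from the separated molecules, by 8.8 kcal/mol. The remaining level keeps that basis set with another functional, and in electronic energy in the gas phase, the change from B3LYP-D3(BJ)/def2-SVP to ωB97X-D/def2-TZVP//B3LYP-D3(BJ)/def2-SVP raises the barrier, counted from the separated molecules, by 14.5 kcal/mol.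

Now we write the barriers themselves beside those shifts, level by level. For the saddle point of this step, on the geometries optimised at B3LYP-D3(BJ)/def2-SVP, the saddle point's and those of the minima on both sides, the barrier in electronic energy above the separated molecules in the gas phase comes to 4.8 kcal/mol at B3LYP-D3(BJ)/def2-SVP, 5.7 kcal/mol at B3LYP-D3(BJ)/6-31G(d), 13.6 kcal/mol at PBE0-D3(BJ)/def2-TZVP and 19.3 kcal/mol at ωB97X-D/def2-TZVP.

And the product side? We go from the separate reactants to the separate product, in the same order of levels. The board first gets a reaction energy of -47.3 kcal/mol in electronic energy between the separate, relaxed molecules of the two sides at B3LYP-D3(BJ)/def2-SVP in the gas phase. Beside it stands a reaction energy of -45.9 kcal/mol in electronic energy between the separate, relaxed molecules of the two sides at B3LYP-D3(BJ)/6-31G(d)//B3LYP-D3(BJ)/def2-SVP in the gas phase. Next comes a reaction energy of -36.6 kcal/mol in electronic energy between the separate, relaxed molecules of the two sides at PBE0-D3(BJ)/def2-TZVP//B3LYP-D3(BJ)/def2-SVP in the gas phase. The list closes with a reaction energy of -34.0 kcal/mol in electronic energy between the separate, relaxed molecules of the two sides at ωB97X-D/def2-TZVP//B3LYP-D3(BJ)/def2-SVP in the gas phase. Endo and exo go by the alkene's methyl group here, and not by its difluoromethyl group.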